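The left side of `C[Si](C)(C)C[N:2]1[CH2:9][CH2:5][C:8]1=O>>C[Si](C)(C)C[N:2]=[C:8]=O.[CH2:9]=[CH2:5]` is a four-membered ring with one nitrogen, N2, and three carbons, C5, C8 and C9. C8 carries the carbonyl oxygen, so N2 is bonded to a carbonyl carbon and the ring is a cyclic amide. N2 has no hydrogen: its third neighbour, outside the ring, is a methylene carbon, and that carbon carries a silicon atom with three methyl groups. The silicon is thus one carbon away from N2 and stands on no ring atom. C5 and C9 are plain methylene carbons, each with two hydrogens and two ring neighbours and nothing else. C5 is bonded to C8, and C9 is bonded to N2.

Now walk around the ring: N2, C9, C5, C8, and back to N2. Of its four bonds, C5-C8 and C9-N2 lie opposite each other, and on the right side of the arrow both are gone. Both are single bonds as drawn. C5-C9 rises to a double bond, and that is the ethene on the right, with the methylene carbons still holding their hydrogens. N2-C8 rises to a double bond, and C8, which keeps its double bond to oxygen, ends up as the middle carbon of an isocyanate. The trimethylsilylmethyl group stays on N2, and none of its bonds is broken or made as drawn. No other reagent appears on either side: one molecule goes in, two come out, and no atom is added or lost. The ring is simply split across into the ethene and the isocyanate. How high is the barrier to that split?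

Each number in a solvent rests on single points at the gas-phase geometries, in electronic energy at B3LYP-D3(BJ)/def2-SVP, and is set against the gas phase; the barrier is counted from the minimum at the reactant end of the path; up to 0.5 kcal/mol counts as about the same. The calculation assigns the split of the ring a barrier of 60.9 kcal/mol in the gas phase. With the conductor-like model, acetonitrile raises the barrier by 0.5 kcal/mol; toluene raises it by 0.2 kcal/mol: both count as about the same as in the gas phase. With SMD, acetonitrile raises the barrier by 0.8 kcal/mol; toluene raises it by 0.9 kcal/mol. For toluene SMD leaves the barrier 0.7 kcal/mol above the conductor-like model's, the larger of the two gaps between the models. By charge is meant the IAO charge. The labelled atoms are N2, C5, C8 and C9, the atoms of the ring as drawn: C5-C8 and C9-N2 break, and C5-C9 and N2-C8 each rise to a double bond. Signs aside, the labelled atoms bear 0.28 e more charge at the transition state than at the reactant end of the path. Of every 100 steps computed alike whose labelled atoms bear over 0.10 e more charge, signs aside, at the transition state, acetonitrile in the conductor-like model lowers the barrier in 64, leaves it about the same in 21 and raises it in 15: this step is one of the 21 with about the same barrier; in SMD acetonitrile raises this step's barrier.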